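`FC(F)[CH2:7][OH:6].CC/[CH:2]=[N:3]/c1ccccc1`

Two fluorines sit on the carbon next to C7, and C7 itself carries O6 with its hydrogen H6, as well as the hydrogen H7. On the other partner, an ethyl group sits on C2 and a phenyl ring sits on N3. The step is drawn as `FC(F)[CH2:7][OH:6].CC/[CH:2]=[N:3]/c1ccccc1>>FC(F)[CH:7]=[O:6].CC[CH2:2][NH:3]c1ccccc1`.

The step drawn here, read from left to right, is an uncatalysed transfer of two hydrogens from an alcohol to an imine.

Which bonds must change? H7-C2 and H6-N3 form, H7-C7 and O6-H6 break, C7-O6 rises to a double bond and C2-N3 drops to a single bond.

How costly should this step be? The forecaster reasoned that the fluorines would make H7 a poorer hydride donor. The forecaster thought that the same fluorines would ease the move of H6 to N3, but it judged the cost on H7 to weigh more. It expected the missing metal or acid to add to the cost, since nothing would organize the cycle.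

And what should separate the two ends? The forecaster expected the change from alcohol to aldehyde to cost energy, and it expected the fluorines to add to that cost. The change from imine to amine should pay energy back, but the aryl conjugation should trim that return. The forecaster concluded that the two changes would roughly cancel and would leave a net cost.

How high is the barrier, then?

Unless something else is named, an energy here is an electronic energy at ωB97M-V/def2-TZVP on geometries from B3LYP-D3(BJ)/def2-SVP in the gas phase and a barrier is counted from the separated molecules. The calculation finds a 28.6 kcal/mol barrier in electronic energy above the separated molecules at ωB97M-V/def2-TZVP//B3LYP-D3(BJ)/def2-SVP in the gas phase. The blind forecast of 38.0 kcal/mol for the barrier in electronic energy above the separated molecules at ωB97M-V/def2-TZVP//B3LYP-D3(BJ)/def2-SVP in the gas phase proved 9.4 kcal/mol too high.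

What does the kind of energy do to that number? Zero-point energy is the energy of vibration that every molecule keeps even in its lowest state. The climb with this term comes to a 27.0 kcal/mol barrier in electronic energy with zero-point energy above the separated molecules at ωB97M-V/def2-TZVP//B3LYP-D3(BJ)/def2-SVP in the gas phase. Enthalpy stands next, with a 26.4 kcal/mol barrier in enthalpy above the separated molecules at ωB97M-V/def2-TZVP//B3LYP-D3(BJ)/def2-SVP in the gas phase. Free energy then appears as a 39.7 kcal/mol barrier in free energy (harmonic, 1 atm) above the separated molecules at ωB97M-V/def2-TZVP//B3LYP-D3(BJ)/def2-SVP in the gas phase. The treatment of the low modes turns this into a 40.8 kcal/mol barrier in free energy (low modes after Grimme, 1 atm) above the separated molecules at ωB97M-V/def2-TZVP//B3LYP-D3(BJ)/def2-SVP in the gas phase. The standard state comes last, with a 37.8 kcal/mol barrier in free energy (harmonic, 1 M) above the separated molecules at ωB97M-V/def2-TZVP//B3LYP-D3(BJ)/def2-SVP in the gas phase and a 38.9 kcal/mol barrier in free energy (low modes after Grimme, 1 M) above the separated molecules at ωB97M-V/def2-TZVP//B3LYP-D3(BJ)/def2-SVP in the gas phase.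

What do other levels give on the same geometries? One set of structures, the saddle point and the minima on both sides as optimised at B3LYP-D3(BJ)/def2-SVP, gives a barrier in electronic energy above the separated molecules in the gas phase of 17.3 kcal/mol at B3LYP-D3(BJ)/def2-SVP, 26.7 kcal/mol at B3LYP/6-31G(d), 23.2 kcal/mol at B3LYP-D3(BJ)/def2-TZVP, 21.5 kcal/mol at ωB97X-D/def2-SVP and 28.6 kcal/mol at ωB97M-V/def2-TZVP. Each comparison now starts from the level of the geometries. Taken one at a time, going from B3LYP-D3(BJ)/def2-SVP to B3LYP/6-31G(d)//B3LYP-D3(BJ)/def2-SVP, in electronic energy in the gas phase, raises the barrier, counted from the separated molecules, by 9.4 kcal/mol. Then, going from B3LYP-D3(BJ)/def2-SVP to B3LYP-D3(BJ)/def2-TZVP//B3LYP-D3(BJ)/def2-SVP, in electronic energy in the gas phase, raises the barrier, counted from the separated molecules, by 5.9 kcal/mol. And going from B3LYP-D3(BJ)/def2-SVP to ωB97X-D/def2-SVP//B3LYP-D3(BJ)/def2-SVP, in electronic energy in the gas phase, raises the barrier, counted from the separated molecules, by 4.2 kcal/mol.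

Where does the step lead? The path ends with a reaction energy of 2.5 kcal/mol in electronic energy between the minima at the two ends of the path at ωB97M-V/def2-TZVP//B3LYP-D3(BJ)/def2-SVP in the gas phase. The geometry's own level has a reaction energy of 2.7 kcal/mol in electronic energy between the minima at the two ends of the path at B3LYP-D3(BJ)/def2-SVP in the gas phase. The free molecules show a reaction energy of 1.6 kcal/mol in electronic energy between the separate, relaxed molecules of the two sides at ωB97M-V/def2-TZVP//B3LYP-D3(BJ)/def2-SVP in the gas phase. The blind forecast of 4.0 kcal/mol for the reaction energy in electronic energy between the separate, relaxed molecules of the two sides at ωB97M-V/def2-TZVP//B3LYP-D3(BJ)/def2-SVP in the gas phase proved 2.4 kcal/mol too high.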